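Which groups sit on or next to the reacting atoms can be read off the reaction as drawn: `COC(OC)S(=O)(=O)[N:1]=[S@:3](C)[CH2:2][CH3:7]>>[CH2:7]=[CH2:2].COC(OC)S(=O)(=O)[NH:1][S:3]C`.

As drawn, from left to right, this step is a syn elimination of a sulfilimine over five centres, the nitrogen taking the beta hydrogen, giving an alkene and a sulfenamide.

What does the reacting sulfur carry? S3 is drawn as a stereocentre with three neighbours: a methyl group, the ethyl group through C2, and N1.

What sits on the nitrogen? N1 bears a sulfonyl group, and the sulfur of that group carries a carbon with two methoxy groups and one hydrogen.

Where is the hydrogen that moves? H7 is one of the three hydrogens on C7, the methyl end of the ethyl group.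

Which bonds change? The H7-N1 bond forms, while the C7-H7 bond and the C2-S3 bond break. C7-C2 rises to a double bond, and these two carbons make up the ethene `C=C`.

What becomes of the nitrogen and the sulfur? In the sulfenamide `COC(OC)S(=O)(=O)[NH:1][S:3]C`, N1 bears the former H7, and its link to the reacting sulfur is drawn single where the reactant has it double. S3 has two neighbours there and is drawn with no stereocentre.

Each barrier stands above the reactant at its lowest located minimum; all barriers rest on electronic energies from B3LYP-D3(BJ)/def2-SVP; the structures are the gas-phase ones throughout, and a solvent model is laid on them in single-point calculations. From the gas phase to a conductor-like polarizable continuum model of toluene this step's barrier goes from 23.9 kcal/mol to 26.1 kcal/mol; that makes a shift of +2.2 kcal/mol. With 75 steps of this class counted, the median shift of the barrier is +1.7 kcal/mol; eight of ten lie between +0.7 kcal/mol and +2.5 kcal/mol; this step belongs to those counted and lies within that span. If a further step of this class is in question, add 1.7 kcal/mol to the value in the gas phase, and the result estimates that step's barrier in the conductor-like model of toluene, in most cases within 1.0 kcal/mol, the span's greatest distance from the median; that margin is on the change of medium alone; at 1.0 kcal/mol the margin is over half of the median's 1.7 kcal/mol: the rule says which way the barrier shifts rather than how far. For the step at hand, 23.9 kcal/mol plus 1.7 kcal/mol gives 25.6 kcal/mol; the barrier computed in the conductor-like model of toluene is 26.1 kcal/mol, and that leaves 0.5 kcal/mol, inside the margin; without the 1.7 kcal/mol of the rule the gap is 2.2 kcal/mol.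

How often such an estimate holds was counted on some computed cases of the class; for further cases it may hold less often.

With the geometries unchanged, a better level, ωB97M-V/def2-TZVP, gives this step a gas-phase barrier of 36.6 kcal/mol.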